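`C[C:5](C)=[N+:8]=[N-:7].C[C:1](CO)=[CH2:6]>>C[C:5]1(C)[N:8]=[N:7][CH2:6][C@:1]1(C)CO`

`C[C:5](C)=[N+:8]=[N-:7].C[C:1](C)=[CH2:6]>>C[C:5]1(C)[N:8]=[N:7][CH2:6][C:1]1(C)C`

Each of the two reactions drawn here, read from left to right, is a 1,3-dipolar cycloaddition of a diazo compound to an alkene.

One group on C1 is all that separates the two: the hydroxymethyl member carries a hydroxymethyl group there, the methyl member a plain methyl group. The diazo partner is the same in both. Its carbon, C5, bears two methyl groups and is bonded to N8, which has a formal plus charge, and the terminal nitrogen N7 has a formal minus charge. The alkene in each case has a double bond between C1 and C6; C6 is a methylene end, and C1 carries a methyl group as well as the group that varies. In both reactions C5-C1 forms and N7-C6 forms. C1-C6 drops to a single bond, and C5-N8 drops to a single bond. Every atom of both partners ends up in the product. The varied group sits directly on C1, an atom that gains a bond. Each product is a five-membered ring of C5, N8, N7, C6 and C1, with a double bond between the two nitrogens and no formal charges. In the hydroxymethyl member's product C1 is a stereocentre, drawn as one configuration; in the methyl member's product C1 bears two methyl groups.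

At 1.0 kcal/mol or less a gap counts as too close to call; both kinds of energy are computed on one set of geometries, optimised at B3LYP-D3(BJ)/def2-SVP, with the harmonic frequencies from there; the two barriers have the same kind of zero: the separated molecules; the numbers compared are barriers at B3LYP-D3(BJ)/def2-SVP in the gas phase; a free energy here means 298.15 K and an ideal gas at 1 atm for every molecule; the free energy, unlike the electronic energy, counts that two separate molecules give up free motion to reach one saddle point. The hydroxymethyl member comes to a barrier of 12.5 kcal/mol in electronic energy, the methyl member to one of 14.4 kcal/mol, a gap of 1.9 kcal/mol with the hydroxymethyl member as the lower. In free energy the calculation gives 27.5 kcal/mol for the hydroxymethyl member and 28.9 kcal/mol for the methyl member, a gap of 1.4 kcal/mol with the hydroxymethyl member as the lower. From electronic energy to free energy the hydroxymethyl member's barrier moves by +15.0 kcal/mol and the methyl member's by +14.5 kcal/mol; taken as the methyl member's barrier less the hydroxymethyl member's, the gap is +1.9 kcal/mol in electronic energy and +1.4 kcal/mol in free energy, a move of 0.5 kcal/mol. For the 124 pairs counted in this class, which 143 reactions make up, by size, the median move is 13.7 kcal/mol for a barrier and 0.5 kcal/mol for a gap, and eight gaps of ten move by 1.0 kcal/mol or less; 103 of the pairs have a gap that is called in electronic energy: in free energy the order is kept in 100 of these, turned round in none and too close to call in 3; this pair is among those counted. As for a further pair of this class, the gap in electronic energy carries over to free energy as it is, within 1.0 kcal/mol in eight cases of ten; a single barrier is another matter: its median move, 13.7 kcal/mol, is at least twice the gap's, 0.5 kcal/mol; the 1.0 kcal/mol comes from the spread of the gaps' moves and says nothing of the error of the harmonic treatment. This pair's gap moves by 0.5 kcal/mol, within the allowance of 1.0 kcal/mol; the hydroxymethyl member has the lower barrier in electronic energy and in free energy alike: the order holds.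

How often such an estimate holds was counted on some computed cases of the class; for further cases it may hold less often.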